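`CO[C:6]#[CH:3].CCO[BH:5]OCC>>CCO[B:5](OCC)[C:6](OC)=[CH2:3]`

`CO[C:6]#[CH:3].N#CCO[BH:5]OCC#N>>CO[C:6](=[CH2:3])[B:5](OCC#N)OCC#N`

As drawn, from left to right, either reaction is a hydroboration of an alkyne by a free monomeric borane, boron and hydrogen adding to one side over four centres.

The single change between the two structures lies in the borane: the two ethyl groups of the ethyl member are two cyanomethyl groups in the cyanomethyl member, each a methylene carbon carrying a cyano group. The alkyne is the same in both members: methoxyacetylene, in which C6 bears the methoxy group and C3 bears a hydrogen. The borane has its boron, B5, bonded to the hydrogen H5 and to two oxygen atoms; it is diethoxyborane in the ethyl member and bis(cyanomethoxy)borane in the cyanomethyl member. Each changed group sits on an oxygen atom next to B5, an atom that gains one bond and loses another; the group itself stands on no reacting atom. In both members the C6-B5 bond forms, the C3-H5 bond forms and the B5-H5 bond breaks. C6-C3, a triple bond as drawn, is a double bond in the product. Each product is an alkene boronate: C3 is a terminal methylene carbon holding the former H5 and its original hydrogen, while C6 bears the methoxy group and B5, with both oxygen substituents of the borane in place on B5.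

Gaps of 1.0 kcal/mol or less are left uncalled; electronic energy and the level B3LYP-D3(BJ)/def2-SVP apply to every barrier here; either member's barrier starts from the separated molecules; the energies in both media rest on the geometries optimised in the gas phase.

In the gas phase the barrier is 28.8 kcal/mol for the ethyl member and 22.0 kcal/mol for the cyanomethyl member, a gap of 6.8 kcal/mol with the cyanomethyl member as the lower.

In a conductor-like polarizable continuum model of acetonitrile, the ethyl member has a barrier of 30.5 kcal/mol and the cyanomethyl member one of 23.2 kcal/mol: the cyanomethyl member has the lower barrier, by 7.3 kcal/mol.

The ethyl member's barrier moves by +1.7 kcal/mol from the gas phase to the conductor-like model of acetonitrile, the cyanomethyl member's by +1.2 kcal/mol; the cyanomethyl member's barrier less the ethyl member's makes a gap of -6.8 kcal/mol before the change and of -7.3 kcal/mol after, a move of 0.5 kcal/mol.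

Over 37 counted pairs, made of 43 reactions of this class, a gap moves by 0.5 kcal/mol in the median where a barrier moves by 1.0 kcal/mol (sizes alone), and by 1.3 kcal/mol or less in eight pairs of ten; counted over the 30 pairs whose gap is called in the gas phase: the same order in the conductor-like model of acetonitrile in 30, the other order in none, too close to call in none; this pair is among those counted.

If a further pair of this class is in question, carry the gap over from the gas phase to the conductor-like model of acetonitrile unchanged and allow 1.3 kcal/mol, which covers eight cases of ten; against a gap's 0.5 kcal/mol, a barrier's own median move is 1.0 kcal/mol: twice as much or more; these numbers leave aside how near the continuum model comes to the truth.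

This pair's own move of the gap, 0.5 kcal/mol, lies within the 1.3 kcal/mol that covers eight cases of ten; the cyanomethyl member has the lower barrier in the gas phase and in the conductor-like model of acetonitrile alike: the order holds.

How often such an estimate holds was counted on some computed cases of the class; for further cases it may hold less often.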